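In the drawn reaction `CC(=O)[N-:5][N+:3](C)=[CH2:8].C[Se][CH:1]=[CH2:6]>>C[Se][C@@H:1]1[N:5](C(C)=O)[N:3](C)[CH2:8][CH2:6]1`, two new bonds have to be made: C8-C6 forms and N5-C1 forms. On the same drawing, C8-N3 drops to a single bond, and C6-C1 drops to a single bond. As drawn, from left to right, this step is a 1,3-dipolar cycloaddition of an azomethine imine to an alkene. On the left, `[CH2:8]=[N+:3](C)[N-:5]C(C)=O` is the dipole, an open-chain molecule that is neutral overall and carries two formal charges. Its carbon end, C8, is a methylene group. Its middle atom, N3, carries the formal positive charge and a methyl group. Its other end, N5, carries the formal negative charge and an acetyl group, attached through the carbonyl carbon. Beside it, `[CH2:6]=[CH:1][Se]C` is the alkene, with a terminal methylene group at C6. Its other alkene carbon, C1, carries one hydrogen and a methylseleno group, attached through selenium. On the right stands a single molecule, `C[Se][C@H:1]1[CH2:6][CH2:8][N:3](C)[N:5]1C(C)=O`, built on a five-membered ring of three carbons and two adjacent nitrogens. In this molecule C8 and C6 are both methylene groups, and N3 and N5 are both neutral. C1 has become a stereocentre, and the drawing gives it one definite configuration. Both reaction energies are differences between the separate, relaxed molecules of the two sides, product side less reactant side; everything here is at B3LYP-D3(BJ)/def2-SVP in the gas phase, the geometries and harmonic frequencies too; throughout this class two molecules become one. This step's reaction energy: -49.5 kcal/mol in electronic energy, -44.9 kcal/mol with zero-point energy; the correction is +4.6 kcal/mol. The correction is a change in zero-point energy, the energy that every vibration keeps even at absolute zero: one molecule made from two has more vibrations than the two had together. Whatever the class, over 22,029 computed steps in which two molecules become one, the largest with 28 non-hydrogen atoms, the middle one of the corrections is +4.5 kcal/mol; four in five stay between +3.4 kcal/mol and +5.6 kcal/mol; for a similar step of a class not counted here: add 4.5 kcal/mol to its electronic reaction energy; margin 1.1 kcal/mol. That margin comes from the classes counted, most of them cycloadditions, and holds less often outside them. Among 238 counted steps of this class the median correction is +4.7 kcal/mol; +4.3 kcal/mol to +5.1 kcal/mol holds four in five; this step's own correction lies inside that range. The reaction energy with zero-point energy of a further step of this class is estimated by its electronic reaction energy plus 4.7 kcal/mol, the margin being 0.4 kcal/mol (how far that range reaches from its median); both margins are on the correction between the two kinds of energy, neither on the level's own error. Here the rule by the count of molecules yields -45.0 kcal/mol and the calculation -44.9 kcal/mol: a gap of 0.1 kcal/mol, inside that rule's margin of 1.1 kcal/mol. With the class known, -49.5 kcal/mol plus 4.7 kcal/mol comes to -44.8 kcal/mol, which leaves 0.1 kcal/mol to the computed -44.9 kcal/mol, inside the class's margin of 0.4 kcal/mol; on this step neither rule is the closer.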